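`CC[C:1]1=[C:4](C(F)(F)F)[O:6][C:9](=[O:8])[C:7]1=[O:2]`

On the ring as drawn, C1 carries an ethyl group and C4 a trifluoromethyl group, and these two carbons share the ring's one carbon-carbon double bond. Beside C1 stands C7, a ketone carbon bearing O2. Beside C4 stands the ring oxygen O6, which is bonded to C9, and C9 bears the carbonyl oxygen O8. The reaction as drawn is `CC[C:1]1=[C:4](C(F)(F)F)[O:6][C:9](=[O:8])[C:7]1=[O:2]>>CC[C:1]([C:4](C(F)(F)F)=[O:6])=[C:7]=[O:2].[C-:9]#[O+:8]`. The step drawn here, read from left to right, is a loss of carbon monoxide from a furan-2,3-dione to an alpha-oxoketene.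

The reactant `CC[C:1]1=[C:4](C(F)(F)F)[O:6][C:9](=[O:8])[C:7]1=[O:2]` is a five-membered ring made of C1, C4, O6, C9 and C7. C9 and C7 are neighbours, so the ring holds two carbonyl groups side by side, and C9 is the ester-type carbon of the pair.

Two bonds break, O6-C9 and C9-C7, and both belong to C9. These two breaks open the ring and release C9 and O8 as carbon monoxide, `[C-:9]#[O+:8]`. C9-O8 is a double bond in the ring and is drawn as a triple bond in carbon monoxide.

The other product, `CC[C:1](=[C:7]=[O:2])[C:4](=[O:6])C(F)(F)F`, is an open chain. O6-C4 rises to a double bond, which gives C4 a ketone oxygen beside its trifluoromethyl group. C7-C1 rises to a double bond, which makes C7 a ketene carbon and leaves the ethyl group on the ketene's far end, C1. C1-C4 drops to a single bond. C7-O2 is drawn as a double bond on both sides of the arrow.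

Electronic energies in the gas phase, barriers from the reactant at its lowest located minimum; both levels on geometries from B3LYP-D3(BJ)/def2-SVP. 28.7 kcal/mol at M06-2X/def2-TZVP, 28.5 kcal/mol at ωB97M-V/def2-TZVP: this step's barrier moves by -0.2 kcal/mol between the two. That move has a median of -1.0 kcal/mol in its class (219 steps computed alike) and runs from -1.5 kcal/mol to -0.4 kcal/mol in eight of ten: this step lies over the upper end of that span. For a next step of this class computed alike: add the class's median to the barrier at M06-2X/def2-TZVP and allow for 0.6 kcal/mol: so near the sum came to the barrier at ωB97M-V/def2-TZVP in eight of ten or more of these steps. For this step the sum did not come within the allowance: 27.7 kcal/mol, 0.8 kcal/mol from its barrier at ωB97M-V/def2-TZVP.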